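The step as drawn is `C(Oc1[c:3]cc(cc1[C@H]1N(N=C(C1)c1ccc(cc1)C)C(=O)C)Br)[CH:9]=[CH2:8]>>[C@@H]1(N(C(C)=O)N=C(c2ccc(cc2)C)C1)c1c2OC[C@H:9]([CH2:8])[c:3]2cc(c1)Br`. C3 is a carbon of the aryl ring that carries no hydrogen, and it is the radical centre. One ring neighbour of C3 bears the oxygen of the allyl group. That oxygen is joined to a methylene group, and this methylene carries C9, which is doubly bonded to the terminal carbon C8. The other ring neighbour of C3 bears only hydrogen. The bromine and the nitrogen ring with its acetyl and tolyl groups stand at other ring positions, and neither is next to C3.

In kind, the step is a five-membered ring closure by an aryl radical on an allyl group.

One bond forms, C9-C3. C8-C9 turns into a single bond, and in the product the unpaired electron stands on C8. No bond breaks as drawn.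

What has to be known next? How far apart are C3 and C9 at the saddle, and what has become of the double bond there? The optimised transition state has a C9-C3 distance of 2.31 Å in the transition state, against C9-C3 at 1.52 Å at the path's end. For the other bond, the computation returns a C8-C9 separation of 1.32 Å in the path's first minimum, C8-C9 at 1.34 Å at the saddle point and C8-C9 at 1.49 Å at the path's product end.

Lengths alone give no energy. What is the barrier, and where does the step finish? One note on the energies: gas-phase electronic energy is meant, measured from the minimum on the reactant side. The source of the energies and coordinates is a neural network potential, OrbMol v2. The ring closure has a barrier of 4.5 kcal/mol. For the step as a whole, the computation shows a reaction energy of -33.3 kcal/mol, between the two end minima. The path was traced from one initial conformer. The potential imitates ωB97M-V with def2-TZVPD.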